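Which bonds must be made and which broken in `C[C:8](=[O:3])[N:1](C)[Si:9](C)(C)C(F)(F)F>>C/[C:8]([O:3][Si:9](C)(C)C(F)(F)F)=[N:1]\C`?

As drawn, from left to right, this step is a 1,3-shift of a silyl group from nitrogen to oxygen.

Si9-N1 breaks and Si9-O3 forms. N1-C8 rises to a double bond, and C8-O3 drops to a single bond.

What does the reactant carry at these atoms? It is an amide: C8 bears a methyl group, a double bond to O3 and a single bond to N1. N1 bears a methyl group and Si9 beside C8.

And what stands on the silicon? Si9 bears two methyl groups and a trifluoromethyl group, and its fourth bond goes to N1.

Which atoms lie between the two ends of the shift? N1, C8 and O3 make up the chain along which Si9 passes from nitrogen to oxygen.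

What is new in the product? O3 now bears Si9 and a single bond to C8, and N1 bears its methyl group and a double bond to C8, which keeps its methyl group.

Counted from the reactant at its lowest located minimum: electronic energies, gas phase, geometries from B3LYP-D3(BJ)/def2-SVP throughout.

Between B3LYP-D3(BJ)/def2-SVP and B3LYP-D3(BJ)/def2-TZVP this step's barrier moves by -0.5 kcal/mol: from 15.8 kcal/mol to 15.3 kcal/mol.

Among the 185 steps of its class computed alike the median move is -0.5 kcal/mol; between -0.9 kcal/mol and -0.2 kcal/mol lie eight of ten: this step lies inside that span.

The barrier at B3LYP-D3(BJ)/def2-TZVP of a next step computed alike is estimated by its barrier at B3LYP-D3(BJ)/def2-SVP with the class's median added, give or take 0.4 kcal/mol: the sum lay that near in eight of ten or more of the steps counted.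

Taken as it is, this step's barrier at B3LYP-D3(BJ)/def2-SVP misses the one at B3LYP-D3(BJ)/def2-TZVP by 0.5 kcal/mol; adding the median gives 15.3 kcal/mol and leaves 0.0 kcal/mol: within the allowance.

The 185 steps counted include this step.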